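Look at `CCN(O)C(C)=O` with me, and start with what sits around the reacting atoms. With labels it reads `CC(=O)[N:9](O)[CH2:3][CH3:5]`. C3 is the methylene carbon of an ethyl group. It carries the methyl carbon C5, the hydrogen H3 and the nitrogen N9. N9 in turn bears a hydroxyl group and an acetyl group. What leaves? Methane, `[CH4:5]`. What stays? `[H]/[C-:3]=[N+:9](\O)C(C)=O`, drawn with a negative formal charge on C3 and a positive one on N9.

Now count the bonds. C3-C5 breaks, C3-H3 breaks, and C5-H3 forms. The three reacting atoms C3, C5 and H3 make a ring of three atoms at the transition state. In the drawn structures C3-N9 rises to a double bond.

What would you say with nothing but these structures? A forecaster who saw no number tried. The forecaster reasoned that two strong bonds are given up for one new bond and a poorly stabilised divalent carbon. It reasoned that the acetyl group on nitrogen should weaken the help from the nitrogen lone pair, so the barrier was expected to be very large. For the sequence the forecaster thought of the step as the reverse of a carbene inserting into a bond between carbon and hydrogen. Run from the reactant side, the methyl carbon should pull away while the hydrogen stays where it is, and the hydrogen would migrate only afterwards. From that the forecaster inferred that the path would run in two stages through a single transition state. Because the step should cost so much energy, the forecaster expected the transition state to lie late.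

Now we walk the path. Two conventions to begin with: what follows is electronic energy at B3LYP-D3(BJ)/def2-SVP in the gas phase wherever nothing else is named, with each barrier counted from the minimum at the reactant end of the path. Also, charges are IAO charges and bond orders are Wiberg bond orders in the IAO basis.

Where do the three atoms stand at the start of the stretch that matters? Watch the distance from the methyl carbon to the hydrogen: 2% into the stretch of the path in which the bonds change, the electronic energy at B3LYP-D3(BJ)/def2-SVP in the gas phase stands at 52.4 kcal/mol above the minimum at the reactant end of the path; C5-H3 is 2.05 Å long (bond order 0.01), C3-H3 is 1.09 Å long (0.92), C3-C5 is 2.09 Å long (0.87).

How high is the top? The calculation gives a barrier in electronic energy above the minimum at the reactant end of the path at B3LYP-D3(BJ)/def2-SVP in the gas phase that comes to 83.8 kcal/mol. With the second functional on the same geometry it gives a barrier in electronic energy above the minimum at the reactant end of the path at ωB97M-V/def2-TZVP//B3LYP-D3(BJ)/def2-SVP in the gas phase that comes to 87.1 kcal/mol. On the height: the blind forecast of 85.0 kcal/mol for the barrier in electronic energy above the minimum at the reactant end of the path at B3LYP-D3(BJ)/def2-SVP in the gas phase came out 1.2 kcal/mol too high, which counts as a hit.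

And where on the path is that top? For its location, the transition state lies at 34% of the stretch of the path in which the bonds change. On the position: the blind forecast that the transition state would be late does not hold: judged by how far the bond changes have come, the transition state is central.

Move on past the top and look at the same three contacts again, in particular at which carbon now has the hydrogen: 50% into the stretch of the path in which the bonds change, the electronic energy at B3LYP-D3(BJ)/def2-SVP in the gas phase stands at 79.5 kcal/mol above the minimum at the reactant end of the path; C5-H3 is 1.16 Å long (bond order 0.67), C3-H3 is 1.44 Å long (0.28), C3-C5 is 2.33 Å long (0.26).

Do the bonds go one by one? For each bond you can ask where it reaches the midpoint of its change. For the carbon-carbon bond, C3-C5 reaches half of its change at 34% of the stretch of the path in which the bonds change. For the two bonds to hydrogen, C3-H3 reaches half of its change at 38% of that stretch, and C5-H3 reaches half of its change at 38% of that stretch. On the sequence: the blind forecast that C3-C5 would change before C5-H3 along the path stays open: the calculation does not settle it.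

That leaves the number of stages. On the shape of the path: the forecast that the path would run in two stages does not hold: the path runs in one stage.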